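Two bonds have to be made in `CS[c:4]1o[cH:1][cH:3][cH:5]1.FC(F)C[CH:7]=[O:9]>>CS[C@@:4]12O[C@@H:1]([CH:3]=[CH:5]1)[O:9][C@H:7]2CC(F)F`: C4-C7 and C1-O9. As drawn, no bond breaks outright, and the rest of the work lies in bonds that change their order. C7-O9 drops to a single bond. C4-C5 drops to a single bond, C3-C1 drops to a single bond, and C5-C3 rises to a double bond. As drawn, from left to right, this step is a hetero-Diels-Alder reaction of a diene with a heterodienophile.

Let us read the partners slowly. C4 carries the methylthio group and is bonded to the ring oxygen, and C1 is the other ring carbon on that oxygen. C7 is the aldehyde carbon, with O9 as its oxygen. Joining C4 to C7 and C1 to O9 links six atoms, C4, C5, C3, C1, O9 and C7, into a new ring. In the calculation the transition state is endo, and its reacting atoms form that ring of six.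

Two questions now stand open. How high is this saddle point? And when we quote that height, from which zero and at which level do we quote it?

Before we give a height, we fix what it means: here the level is ωB97M-V/def2-TZVP//B3LYP-D3(BJ)/def2-SVP in the gas phase, energies are told in electronic energy and a barrier is measured from the separated molecules, save where something else is named. For this saddle point the calculation gives a barrier that comes to 23.9 kcal/mol above the separated molecules, in electronic energy at ωB97M-V/def2-TZVP//B3LYP-D3(BJ)/def2-SVP in the gas phase.

The two molecules also form a complex at the reactant end of the path, and that minimum is a second place to start. Seen from there, the same saddle point has a barrier that comes to 28.7 kcal/mol above the complex of the two partners, in electronic energy at ωB97M-V/def2-TZVP//B3LYP-D3(BJ)/def2-SVP in the gas phase. We can also set the two zeros side by side: counted from the complex of the two partners the barrier in electronic energy at B3LYP-D3(BJ)/def2-SVP in the gas phase is 8.0 kcal/mol higher than counted from the separated molecules. The depth of the complex is no sharp number here: in a double-zeta basis close partners borrow each other's basis functions, and that lowers both the complex and the transition state by a few kcal/mol against the separated molecules.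

That brings us to the second question. We keep every structure and change only how we evaluate the energy on it. What does each level say? Keeping the structures of the saddle point and of the minima on both sides as B3LYP-D3(BJ)/def2-SVP gave them, the barrier in electronic energy above the separated molecules in the gas phase is 21.1 kcal/mol at B3LYP-D3(BJ)/def2-SVP, 23.0 kcal/mol at M06-2X/6-311+G(d,p), 27.3 kcal/mol at ωB97X-D/def2-TZVP and 23.9 kcal/mol at ωB97M-V/def2-TZVP.

Each shift is read against the level that gave the geometry. Going from B3LYP-D3(BJ)/def2-SVP to M06-2X/6-311+G(d,p)//B3LYP-D3(BJ)/def2-SVP, in electronic energy in the gas phase, raises the barrier, counted from the separated molecules, by 1.9 kcal/mol. Next, going from B3LYP-D3(BJ)/def2-SVP to ωB97X-D/def2-TZVP//B3LYP-D3(BJ)/def2-SVP, in electronic energy in the gas phase, raises the barrier, counted from the separated molecules, by 6.2 kcal/mol.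

Last comes the medium around the molecules. What happens to the count from the separated molecules? The barrier, counted from the separated molecules, rises by 1.2 kcal/mol on the way from the gas phase into the SMD (solvation model based on density) continuum model of toluene, at B3LYP-D3(BJ)/def2-SVP, in electronic energy. Next, the barrier, counted from the separated molecules, rises by 2.0 kcal/mol on the way from the gas phase into the SMD (solvation model based on density) continuum model of acetonitrile, at B3LYP-D3(BJ)/def2-SVP, in electronic energy, and the barrier, counted from the separated molecules, rises by 2.0 kcal/mol on the way from the gas phase into a conductor-like polarizable continuum model of acetonitrile, at B3LYP-D3(BJ)/def2-SVP, in electronic energy.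

Where does the step lead? The path ends with a reaction energy that comes to 13.1 kcal/mol between the minima at the two ends of the path, in electronic energy at B3LYP-D3(BJ)/def2-SVP in the gas phase. It also carries a reaction energy that comes to 6.6 kcal/mol between the minima at the two ends of the path, in electronic energy at ωB97M-V/def2-TZVP//B3LYP-D3(BJ)/def2-SVP in the gas phase.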